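`N[C:3]1([NH2:7])C[CH:2]1[CH:8]=[CH2:6]`

Two bonds have to break and one has to form in this step. N7-H7 breaks, C3-C2 breaks, and C6-H7 forms. In the reactant `N[C:3]1([NH2:7])C[CH:2]1[CH:8]=[CH2:6]`, C3 is a ring carbon of a cyclopropane and carries two amino groups; one of these is N7 with the hydrogen H7. C2 is the neighbouring ring carbon and bears the vinyl group made of C8 and C6. In the product `[H]/[N:7]=[C:3](/N)C/[CH:2]=[CH:8]/[CH3:6]` the three-membered ring is gone. C3-N7 rises to a double bond, C2-C8 rises to a double bond, and C8-C6 drops to a single bond, while C6 has become a methyl carbon that holds the former H7. Counting along H7, N7, C3, C2, C8 and C6 gives the reacting atoms, and at the saddle point they form a ring of six atoms.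

The structures alone tell which bonds change, and they give no energy. How high is the climb from the reactant to this saddle point, and how much does the answer move when the level of theory is changed? For what comes next, energies are given in electronic energy at B3LYP-D3(BJ)/def2-SVP in the gas phase, unless something else is named, and a barrier is counted from the minimum at the reactant end of the path. The saddle point and the minima on both sides were optimised at that level, and each further level is a single point on those structures.

For the geometry's own level the calculation gives a barrier in electronic energy above the minimum at the reactant end of the path at B3LYP-D3(BJ)/def2-SVP in the gas phase that comes to 31.2 kcal/mol. The accompanying change between the two ends of the path is a -26.9 kcal/mol reaction energy in electronic energy between the minima at the two ends of the path at B3LYP-D3(BJ)/def2-SVP in the gas phase.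

What does the closest relative by name give? The calculation yields a barrier in electronic energy above the minimum at the reactant end of the path at B3LYP/def2-SVP//B3LYP-D3(BJ)/def2-SVP in the gas phase that comes to 33.9 kcal/mol. As a shift, set against B3LYP-D3(BJ)/def2-SVP, B3LYP/def2-SVP//B3LYP-D3(BJ)/def2-SVP raises the barrier, counted from the minimum at the reactant end of the path, by 2.7 kcal/mol, both in electronic energy in the gas phase. For the two ends of the path this level gives a -27.1 kcal/mol reaction energy in electronic energy between the minima at the two ends of the path at B3LYP/def2-SVP//B3LYP-D3(BJ)/def2-SVP in the gas phase.

Two levels remain, and both differ from the geometry's own in two parts of their names. With the first of them the calculation gives a barrier in electronic energy above the minimum at the reactant end of the path at M06-2X/def2-TZVP//B3LYP-D3(BJ)/def2-SVP in the gas phase that comes to 40.9 kcal/mol. Stated as a difference, set against B3LYP-D3(BJ)/def2-SVP, M06-2X/def2-TZVP//B3LYP-D3(BJ)/def2-SVP raises the barrier, counted from the minimum at the reactant end of the path, by 9.7 kcal/mol, both in electronic energy in the gas phase. The same level gives a -23.1 kcal/mol reaction energy in electronic energy between the minima at the two ends of the path at M06-2X/def2-TZVP//B3LYP-D3(BJ)/def2-SVP in the gas phase.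

With the other one the calculation gives a barrier in electronic energy above the minimum at the reactant end of the path at ωB97M-V/def2-TZVP//B3LYP-D3(BJ)/def2-SVP in the gas phase that comes to 40.4 kcal/mol. Beside it stands a -24.7 kcal/mol reaction energy in electronic energy between the minima at the two ends of the path at ωB97M-V/def2-TZVP//B3LYP-D3(BJ)/def2-SVP in the gas phase. What is shown is limited to these four levels and this one saddle point, and for the remaining comparison, set against B3LYP-D3(BJ)/def2-SVP, ωB97M-V/def2-TZVP//B3LYP-D3(BJ)/def2-SVP raises the barrier, counted from the minimum at the reactant end of the path, by 9.1 kcal/mol, both in electronic energy in the gas phase.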